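`COc1ccccc1S[C:9]([O:3][CH2:5][CH:7]=[CH2:8])=[S:1]`

Notes to self on this one. In the reactant, C9 carries three heteroatoms: S1 by a double bond, O3 by a single bond, and an unlabelled sulfur that joins it to a benzene ring, with a methoxy group on the ring carbon next to the one bearing that sulfur. O3 carries an unsubstituted allyl chain. The step as drawn: `COc1ccccc1S[C:9]([O:3][CH2:5][CH:7]=[CH2:8])=[S:1]>>COc1ccccc1S[C:9](=[O:3])[S:1][CH2:8][CH:7]=[CH2:5]`. The step drawn here, read from left to right, is a concerted [3,3] rearrangement of an O-allylic thiono compound to the S-allylic thiolo compound.

Going along the chain from O3: C5 is a methylene with two hydrogens, C7 a methine with one hydrogen, and C8 a terminal methylene, joined to C7 by the double bond. The atoms taking part run S1, C9, O3, C5, C7, C8, and the two ends of that run, S1 and C8, are not bonded to each other in the reactant. S1-C8 forms, joining the sulfur of the thiocarbonyl group to the terminal carbon of the chain. O3-C5 breaks, detaching the chain from oxygen. C9-O3 rises to a double bond and S1-C9 drops to a single bond. On the chain, C5-C7 rises to a double bond and C7-C8 drops to a single bond. At the saddle point the reacting atoms form a ring of six atoms, a chair. What is new in the product: C9 is a carbonyl carbon between two sulfurs, S1 bears the allyl chain through C8, and C5 is the terminal methylene.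

The two barriers told here count from the reactant at its lowest located minimum; in this class one molecule passes through the saddle point; all at B3LYP-D3(BJ)/def2-SVP, geometries and harmonic frequencies too, as an ideal gas at 298.15 K and 1 atm. A Gibbs free energy of activation adds to the electronic barrier the changes in zero-point energy, thermal enthalpy and, times minus the temperature, entropy. The electronic barrier of this step, 24.5 kcal/mol, becomes 24.2 kcal/mol in free energy: the correction amounts to -0.3 kcal/mol. Four in five of 236 counted steps of the class show a correction from -1.6 kcal/mol to -0.1 kcal/mol, median -0.9 kcal/mol; this step's correction lies inside that range. Taking 0.9 kcal/mol off the electronic barrier of each of these steps gave the one in free energy to within 0.8 kcal/mol in at least four cases in five: the margin to keep. On this step the rule predicts 23.6 kcal/mol, the calculation finds 24.2 kcal/mol, 0.6 kcal/mol away, inside the margin.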